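In `COC(=O)[C:9]1=[C:6](OC(C)=O)[C@H:7]2CC[C@@H:3]1[C:1]2=[O:8]>>COC(=O)[C:9]1=[CH:3]CC[CH:7]=[C:6]1OC(C)=O.[C-:1]#[O+:8]`, the ketone carbon C1, double-bonded to O8, bridges the two ring carbons C7 and C3. C7 stands next to C6, which bears the acetoxy group, and C3 stands next to C9, which bears the methyl ester group; C6 and C9 are joined by the ring's double bond. Two methylene groups make up the other side of a six-membered ring, and the diene `COC(=O)[C:9]1=[CH:3]CC[CH:7]=[C:6]1OC(C)=O` keeps this ring. The step drawn here, read from left to right, is a cheletropic loss of carbon monoxide from a cyclic ketone to a diene. As drawn, C7-C1 breaks and C3-C1 breaks, which frees C1 and O8 as `[C-]#[O+]`. Within the ring, C7-C6 rises to a double bond, C9-C3 rises to a double bond, and C6-C9 drops to a single bond. The saddle point of this step and the minima on both sides were optimised at B3LYP-D3(BJ)/def2-SVP, and every other level here is a single point on those geometries. How high does the barrier stand at the geometry's own level, what do the other levels give for it, and how far does each lie from that first value? What is the energy between the two sides at each level?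

Unless something else is named, an energy here is an electronic energy at B3LYP-D3(BJ)/def2-SVP in the gas phase and a barrier is counted from the reactant at its lowest located minimum. For this step the calculation gives a 33.9 kcal/mol barrier above the reactant at its lowest located minimum, in electronic energy at B3LYP-D3(BJ)/def2-SVP in the gas phase. The first single point on the same geometries brings a 32.5 kcal/mol barrier above the reactant at its lowest located minimum, in electronic energy at B3LYP-D3(BJ)/6-31G(d)//B3LYP-D3(BJ)/def2-SVP in the gas phase. The next single point supplies a 31.2 kcal/mol barrier above the reactant at its lowest located minimum, in electronic energy at B3LYP-D3(BJ)/def2-TZVP//B3LYP-D3(BJ)/def2-SVP in the gas phase. A different functional and basis set enter with a 34.1 kcal/mol barrier above the reactant at its lowest located minimum, in electronic energy at M06-2X/6-311+G(d,p)//B3LYP-D3(BJ)/def2-SVP in the gas phase. The remaining single point comes to a 38.7 kcal/mol barrier above the reactant at its lowest located minimum, in electronic energy at PBE0-D3(BJ)/def2-TZVP//B3LYP-D3(BJ)/def2-SVP in the gas phase.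

Now the reaction energies of the two sides. The geometry's own level yields a reaction energy of 12.0 kcal/mol between the separate, relaxed molecules of the two sides, in electronic energy at B3LYP-D3(BJ)/def2-SVP in the gas phase. The first single point has a reaction energy of 12.0 kcal/mol between the separate, relaxed molecules of the two sides, in electronic energy at B3LYP-D3(BJ)/6-31G(d)//B3LYP-D3(BJ)/def2-SVP in the gas phase. The next one brings a reaction energy of 6.0 kcal/mol between the separate, relaxed molecules of the two sides, in electronic energy at B3LYP-D3(BJ)/def2-TZVP//B3LYP-D3(BJ)/def2-SVP in the gas phase. Then comes a reaction energy of 6.6 kcal/mol between the separate, relaxed molecules of the two sides, in electronic energy at M06-2X/6-311+G(d,p)//B3LYP-D3(BJ)/def2-SVP in the gas phase. The remaining single point supplies a reaction energy of 17.9 kcal/mol between the separate, relaxed molecules of the two sides, in electronic energy at PBE0-D3(BJ)/def2-TZVP//B3LYP-D3(BJ)/def2-SVP in the gas phase.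

How far does each barrier lie from the value at the geometry's own level? Taking the single points in the same order, with B3LYP-D3(BJ)/def2-SVP as the reference, B3LYP-D3(BJ)/6-31G(d)//B3LYP-D3(BJ)/def2-SVP gives a barrier, counted from the reactant at its lowest located minimum, that is 1.4 kcal/mol lower, in electronic energy in the gas phase. For the next basis set, with B3LYP-D3(BJ)/def2-SVP as the reference, B3LYP-D3(BJ)/def2-TZVP//B3LYP-D3(BJ)/def2-SVP gives a barrier, counted from the reactant at its lowest located minimum, that is 2.7 kcal/mol lower, in electronic energy in the gas phase. With a change of functional and basis set, with B3LYP-D3(BJ)/def2-SVP as the reference, M06-2X/6-311+G(d,p)//B3LYP-D3(BJ)/def2-SVP moves the barrier, counted from the reactant at its lowest located minimum, by no more than 0.2 kcal/mol, in electronic energy in the gas phase: the two values count as about the same. For the remaining level, with B3LYP-D3(BJ)/def2-SVP as the reference, PBE0-D3(BJ)/def2-TZVP//B3LYP-D3(BJ)/def2-SVP gives a barrier, counted from the reactant at its lowest located minimum, that is 4.8 kcal/mol higher, in electronic energy in the gas phase.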